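Student: What does this beta-lactone come apart into, and which of its bonds are gone on the product side?

Tutor: Start with the drawing, `COc1ccccc1[C@:4]1(C)[CH2:3][C:1](=O)[O:8]1>>COc1ccccc1[C:4](C)=[O:8].O=[C:1]=[CH2:3]`, and look at the groups on the reacting atoms. C4 carries a methyl group and a benzene ring, and that ring has a methoxy group on the carbon next to the point of attachment. C3 is a methylene carbon with two hydrogens. C1 is a carbonyl carbon, with its own doubly bonded oxygen outside the ring.

The step drawn here, read from left to right, is a [2+2] cycloreversion of a beta-lactone to a ketene and a carbonyl compound.

The left side is one molecule, `COc1ccccc1[C@:4]1(C)[CH2:3][C:1](=O)[O:8]1`, with a four-membered ring. The ring runs C1, C3, C4, O8 and back to C1. The right side is two molecules. The ketone `COc1ccccc1[C:4](C)=[O:8]` holds C4 and O8, and the ketene `[CH2:3]=[C:1]=O` holds C1 and C3. The bond C3-C4 breaks, and the bond O8-C1 breaks. No bond joins a new pair of atoms. The bond C4-O8 rises to a double bond, and the bond C3-C1 rises to a double bond. C4, drawn as a stereocentre on the left, is a carbonyl carbon in the ketone.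

One set of geometries, optimised at B3LYP-D3(BJ)/def2-SVP, serves both levels; the comparison is of electronic energies in the gas phase; reaction energies are differences between the separate, relaxed molecules of the two sides. This step's reaction energy is 22.6 kcal/mol at B3LYP/def2-SVP and 28.1 kcal/mol at B3LYP-D3(BJ)/def2-SVP: a shift of +5.5 kcal/mol. For this class (167 counted steps), the shift has a median of +5.4 kcal/mol, eight of ten from +3.8 kcal/mol to +6.6 kcal/mol; among those counted, this step lies inside that span. On a further step of the class, add 5.4 kcal/mol to its reaction energy at B3LYP/def2-SVP to estimate the one at B3LYP-D3(BJ)/def2-SVP, with a margin of 1.6 kcal/mol (how far that span reaches from its median); what the margin covers is the shift's spread among the counted steps, not the error of either level. For this step the rule yields 22.6 kcal/mol plus 5.4 kcal/mol, that is 28.0 kcal/mol; the value computed at B3LYP-D3(BJ)/def2-SVP is 28.1 kcal/mol, 0.1 kcal/mol away, inside the margin.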